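`COC[C@H:1]([CH:4]=[CH2:5])[O:8][C:7]#[N:2]>>COC/[CH:1]=[CH:4]/[CH2:5][N:2]=[C:7]=[O:8]`

`C[C@H:1]([CH:4]=[CH2:5])[O:8][C:7]#[N:2]>>C/[CH:1]=[CH:4]/[CH2:5][N:2]=[C:7]=[O:8]`

The pair shown is made of two reactions of a single class: each time, from left to right as drawn, a [3,3]-sigmatropic rearrangement of an allylic cyanate or thiocyanate to an isocyanate or isothiocyanate.

Same in both: the atoms C1, C4, C5, N2, C7 and O8, and the changes to their bonds. Left-hand side of each: an allylic cyanate, with O8 on C1, C4 double-bonded to the end carbon C5, and C7 bound to O8 and triple-bonded to N2. Right-hand side of each: an isocyanate. N2-C5 forms and O8-C1 breaks. C1-C4 rises to a double bond, C4-C5 drops to a single bond, and C7-O8 rises to a double bond. N2-C7 is triple on the left-hand side and double on the right-hand side. The one group that is changed stands on C1: a methoxymethyl group in the methoxymethyl member, a methyl group in the methyl member. On both sides it sits directly on C1, an atom whose bonds change: on the left-hand side beside O8 and C4, on the right-hand side on the double-bonded C1, with O8 gone from it.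

Lower means further towards the negative; at 1.0 kcal/mol or less apart, two reaction energies are too close to call; for both members the reaction energy is taken between the reactant and the product, each at its lowest located minimum, right-hand side less left-hand side; structures are not part of the comparison: reactants and products are the gas-phase ones in both media; the level B3LYP-D3(BJ)/def2-SVP and electronic energy are common to the four reaction energies.

For the reaction energy in the gas phase the calculation returns -30.4 kcal/mol for the methoxymethyl member and -29.7 kcal/mol for the methyl member; neither is named as the lower, since 0.7 kcal/mol is too close to call.

The methoxymethyl member has a reaction energy of -28.8 kcal/mol in a conductor-like polarizable continuum model of toluene, the methyl member one of -27.6 kcal/mol: the methoxymethyl member is lower in reaction energy by 1.2 kcal/mol.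

Subtracting the methoxymethyl member's reaction energy from the methyl member's gives the energy of a formal exchange: the methyl member's reaction forwards, the methoxymethyl member's backwards.

Putting the conductor-like model of toluene in place of the gas phase shifts the methoxymethyl member's reaction energy by +1.6 kcal/mol and the methyl member's by +2.1 kcal/mol; that takes the difference from +0.7 kcal/mol to +1.2 kcal/mol: a change of 0.5 kcal/mol.

Within the class (205 counted pairs from 147 reactions), the median sizes are 1.5 kcal/mol for the shift of a reaction energy and 0.2 kcal/mol for the change of a difference; in eight pairs out of ten the change stays at 0.5 kcal/mol or less; a lower member can be named in the gas phase in 151 pairs: in the conductor-like model of toluene the same member is lower in 143, the other in none, and the call is too close in 8; the pairs counted for the class include this pair.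

Given a further pair from this class, carry the difference in the gas phase over unchanged; eight times out of ten the difference in the conductor-like model of toluene lies within 0.5 kcal/mol of that; of the 151 ranked pairs the ranking survives in 143; for a single reaction energy the median shift is 1.5 kcal/mol: at least twice a difference's 0.2 kcal/mol; the 0.5 kcal/mol reflects how the differences scatter, not how accurate the continuum model is.

Carried over unchanged, this pair's difference would be off by 0.5 kcal/mol, within the 0.5 kcal/mol allowed; in the gas phase no lower member can be named, while in the conductor-like model of toluene the methoxymethyl member lies lower.

How often such an estimate holds was counted on some computed cases of the class; for further cases it may hold less often.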